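I start at the reactant end of the path, with every bond still as drawn on the left of this scheme: `CC(=O)[N-:2][N+:5](C)=[CH2:6].CN(C)C(=O)[C:9]#[CH:1]>>CC(=O)[N:2]1[N:5](C)[CH2:6][CH:1]=[C:9]1C(=O)N(C)C`. The step drawn here, read from left to right, is a 1,3-dipolar cycloaddition of an azomethine imine to an alkyne.

Take the left partner. Its backbone is the chain C6, N5, N2. C6 is a methylene end, drawn double-bonded to N5. N5 carries a plus sign and a methyl group. N2 carries a minus sign and an acetyl group. Now the right partner. It is a terminal alkyne: C1 holds the hydrogen, C9 holds the dimethylamide group, and the two are drawn with a triple bond between them.

Comparing the two sides of the arrow, I can see where the atoms have to go. C6 has to bond to C1, and N2 has to bond to C9, so two new bonds form. C6-N5 is drawn double on the left and single on the right. C1-C9 is drawn triple on the left and double on the right. The drawn product has a five-membered ring, with the acetyl group and the dimethylamide group on neighbouring ring atoms and the methyl group on the other ring nitrogen.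

What I want from the calculation is where the climb peaks and in what order the two new bonds come in. The conventions come now: energies are given in electronic energy at B3LYP-D3(BJ)/def2-SVP in the gas phase, unless something else is named, and a barrier is counted from the complex of the two partners. For the bonds, by bond order is meant the Wiberg bond order in the IAO basis, by charge the IAO charge.

The pairs to watch are C6 with C1 and N2 with C9. In the calculation, 2% into the stretch of the path in which the bonds change, the electronic energy at B3LYP-D3(BJ)/def2-SVP in the gas phase stands at 3.9 kcal/mol above the complex of the two partners; C6-C1 is 2.64 Å long (bond order 0.08), N2-C9 is 2.69 Å long (0.05).

Where on the path does the transition state lie? The transition state comes at 28% of the stretch of the path in which the bonds change. How high is it? The calculation finds a barrier in electronic energy above the complex of the two partners at B3LYP-D3(BJ)/def2-SVP in the gas phase that comes to 8.0 kcal/mol. Beside it stands a barrier in electronic energy above the complex of the two partners at ωB97M-V/def2-TZVP//B3LYP-D3(BJ)/def2-SVP in the gas phase that comes to 11.5 kcal/mol.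

How far have the two forming bonds got at that point? The two forming bonds have made 24% of their change in bond order at the transition state, on average: by that measure (under 40% early, over 60% late) it is early; where it lies on the way, in per cent of the stretch, is another measure.

Do C6-C1 and N2-C9 change together, or one after the other? Along the path N2-C9 lags behind C6-C1. In figures, C6-C1 reaches half of its change at 37% of the stretch of the path in which the bonds change, and N2-C9 reaches half of its change at 66% of that stretch. Along the path the bonds change in one stage.

Back to C6-C1 and N2-C9, this time near the close of the stretch. Then, 99% into the stretch of the path in which the bonds change, the electronic energy at B3LYP-D3(BJ)/def2-SVP in the gas phase stands at 43.1 kcal/mol below the complex of the two partners; C6-C1 is 1.53 Å long (bond order 0.99), N2-C9 is 1.53 Å long (0.98). Note that the point at 99% of that stretch is not the path's end: its energy stands 12.1 kcal/mol above the minimum at the product end of the path. The step has a -55.2 kcal/mol reaction energy in electronic energy between the minima at the two ends of the path at B3LYP-D3(BJ)/def2-SVP in the gas phase.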